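Read as drawn, the diene `Cl[C:4]1=[CH:7]C[CH:9]=[CH:8]1` is a five-membered carbocycle whose termini C7 and C9 are tied to one another through a ring methylene group, and whose inner positions are C4 and C8. A chlorine atom stands on C4, next to the terminus C7. The partner `NC(=O)[CH:1]=[CH2:2]` carries a primary amide group on C1, while C2 is an unsubstituted methylene end. In the product `NC(=O)[C@@H:1]1[C@H:7]2C[C@H:9]([CH:8]=[C:4]2Cl)[CH2:2]1` the bonds C7-C1 and C9-C2 are new bonds. C4-C8 rises to a double bond that keeps the chlorine, and C7-C4, C8-C9 and C1-C2 each drop to a single bond. The reacting atoms form a ring of six atoms at the endo saddle point, where the amide carbonyl group is s-cis to the reacting C1-C2 double bond.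

From these structures the forecaster reasoned that the ring fixes the diene in its reactive shape, so that no conformational price should be paid. The forecaster argued that the amide group would make the alkene a better acceptor than a bare alkene. It thought that the chlorine on C4 would change the climb only slightly. For the reaction energy, the forecaster expected a strong release from trading two pi bonds for two sigma bonds, and it expected some of that release to be given back through the lost conjugation of alkene and amide.

A convention comes before any number: unless something else is named, an energy here is an electronic energy at ωB97M-V/def2-TZVP on geometries from B3LYP-D3(BJ)/def2-SVP in the gas phase, and a barrier is counted from the separated molecules. For this saddle point the calculation finds a barrier of 13.7 kcal/mol in electronic energy above the separated molecules at ωB97M-V/def2-TZVP//B3LYP-D3(BJ)/def2-SVP in the gas phase. The blind forecast of 16.5 kcal/mol for the barrier in electronic energy above the separated molecules at ωB97M-V/def2-TZVP//B3LYP-D3(BJ)/def2-SVP in the gas phase was 2.8 kcal/mol too high. Across the whole step the result is a reaction energy of -31.0 kcal/mol in electronic energy between the separate, relaxed molecules of the two sides at ωB97M-V/def2-TZVP//B3LYP-D3(BJ)/def2-SVP in the gas phase. As to that quantity, the blind forecast of -30.0 kcal/mol for the reaction energy in electronic energy between the separate, relaxed molecules of the two sides at ωB97M-V/def2-TZVP//B3LYP-D3(BJ)/def2-SVP in the gas phase was 1.0 kcal/mol too high, which counts as a hit.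

The same saddle point can be quoted in other kinds of energy. The vibrational ground state enters as follows: going from electronic energy to electronic energy with zero-point energy at B3LYP-D3(BJ)/def2-SVP in the gas phase raises the barrier, counted from the separated molecules, by 2.1 kcal/mol. With the thermal terms, the optimised structures yield a barrier of 14.8 kcal/mol in enthalpy above the separated molecules at ωB97M-V/def2-TZVP//B3LYP-D3(BJ)/def2-SVP in the gas phase. With the harmonic entropy included, the result is a barrier of 29.3 kcal/mol in free energy (harmonic, 1 atm) above the separated molecules at ωB97M-V/def2-TZVP//B3LYP-D3(BJ)/def2-SVP in the gas phase. In the treatment of low modes after Grimme, the entropy of each vibration is placed between that of a harmonic oscillator and that of a free rotor, closer to the rotor the softer the vibration, while zero-point energy and enthalpy stay harmonic. Applied to this case, it leads to a barrier of 29.7 kcal/mol in free energy (low modes after Grimme, 1 atm) above the separated molecules at ωB97M-V/def2-TZVP//B3LYP-D3(BJ)/def2-SVP in the gas phase. Changing the standard state as well leaves a barrier of 27.8 kcal/mol in free energy (low modes after Grimme, 1 M) above the separated molecules at ωB97M-V/def2-TZVP//B3LYP-D3(BJ)/def2-SVP in the gas phase.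

The level of theory is the next variable: with the saddle point and the minima on both sides kept as optimised at B3LYP-D3(BJ)/def2-SVP, the barrier in electronic energy above the separated molecules in the gas phase comes to 7.8 kcal/mol at B3LYP-D3(BJ)/def2-SVP, 10.9 kcal/mol at M06-2X/6-311+G(d,p), 9.5 kcal/mol at M06-2X/6-31G(d) and 13.7 kcal/mol at ωB97M-V/def2-TZVP. Against the geometry's own level, set against B3LYP-D3(BJ)/def2-SVP, M06-2X/6-311+G(d,p)//B3LYP-D3(BJ)/def2-SVP raises the barrier, counted from the separated molecules, by 3.1 kcal/mol, both in electronic energy in the gas phase. For the other basis set, set against B3LYP-D3(BJ)/def2-SVP, M06-2X/6-31G(d)//B3LYP-D3(BJ)/def2-SVP raises the barrier, counted from the separated molecules, by 1.7 kcal/mol, both in electronic energy in the gas phase.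

The medium comes last. For toluene, going from the gas phase to a conductor-like polarizable continuum model of toluene at B3LYP-D3(BJ)/def2-SVP, in electronic energy, moves the barrier, counted from the separated molecules, by 0.6 kcal/mol, which counts as about the same, whereas going from the gas phase to the SMD (solvation model based on density) continuum model of toluene at B3LYP-D3(BJ)/def2-SVP, in electronic energy, raises the barrier, counted from the separated molecules, by 1.6 kcal/mol. For acetonitrile, going from the gas phase to a conductor-like polarizable continuum model of acetonitrile at B3LYP-D3(BJ)/def2-SVP, in electronic energy, moves the barrier, counted from the separated molecules, by 0.9 kcal/mol, which counts as about the same, and going from the gas phase to the SMD (solvation model based on density) continuum model of acetonitrile at B3LYP-D3(BJ)/def2-SVP, in electronic energy, raises the barrier, counted from the separated molecules, by 1.5 kcal/mol.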